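The forecaster saw only the drawn structures, the bonds that change, the level and the medium, and it saw no number of the calculation. The structures are these: `CC(=O)Oc1ccc[c:4]([N:7]=[N+:2]=[N-:8])[n:9]1>>CC(=O)Oc1ccc[c:4]2[n:7][n:2][n:8][n:9]12`. As drawn, from left to right, this step is an azide-tetrazole ring closure.

The drawn reactant has a six-membered ring that holds the nitrogen N9. The azide chain of N7, N2 and N8 stands on C4, and C4 is bonded to N9. The ester group stands through its oxygen on the other ring carbon bonded to N9. The bond that forms is N9-N8, so the end of the chain is tied to the ring nitrogen. No bond is marked as breaking. The drawn product carries a five-membered ring fused to the six-membered ring.

From these structures the forecaster reasoned that the lone pair of N9 would attack N8. The forecaster pictured a closure of pericyclic character with electron density flowing from N9 toward N8. The forecaster judged the ester oxygen on the neighbouring carbon to be inductively withdrawing. That should lower the nucleophilicity of N9 and should raise the barrier. Against this, a conformational turn alone should bring N8 to N9. The gain of the new ring should supply a strong driving force. The forecaster concluded that the closure would not be difficult. It reasoned from this balance toward one figure for the barrier.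

For the forming bond the forecaster reasoned from the two ends of the coordinate. It assumed a typical nitrogen-nitrogen length in the product and a much wider separation in the reactant. It pictured the azide bent and the ring partly pyramidalized at the transition state. The forecaster concluded that the transition state would be central, neither clearly early nor clearly late.

For the energies, what follows is electronic energy at ωB97M-V/def2-TZVP on geometries from B3LYP-D3(BJ)/def2-SVP in the gas phase wherever nothing else is named, with each barrier counted from the minimum at the reactant end of the path. The calculation locates a saddle point with a single imaginary frequency of 307i cm-1. The path runs in one stage. For this step the computed climb is a barrier in electronic energy above the minimum at the reactant end of the path at ωB97M-V/def2-TZVP//B3LYP-D3(BJ)/def2-SVP in the gas phase that comes to 21.7 kcal/mol. The blind forecast of 22.0 kcal/mol for the barrier in electronic energy above the minimum at the reactant end of the path at ωB97M-V/def2-TZVP//B3LYP-D3(BJ)/def2-SVP in the gas phase lies 0.3 kcal/mol over the calculated value and counts as a hit. The step as a whole comes out at a reaction energy in electronic energy between the minima at the two ends of the path at ωB97M-V/def2-TZVP//B3LYP-D3(BJ)/def2-SVP in the gas phase that comes to 1.3 kcal/mol. At this level the closure falls short of the strong driving force that the forecaster expected.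

The next question is the geometry of the new bond. The optimised structure has an N9-N8 distance of 1.93 Å at the transition state. The forecast of 1.95 Å for N9-N8 is 0.02 Å longer than the calculated value and counts as a hit. The same bond then stands at an N9-N8 distance of 1.36 Å at the product end of the path.

Electron distribution and bonding come next. The charges are IAO charges and the bond orders are of Wiberg's kind, in the IAO basis, at B3LYP-D3(BJ)/def2-SVP. The ring nitrogen shows -0.32 e on N9 at the reactant end of the path and -0.19 e on N9 at the transition state. The end of the chain shows -0.13 e on N8 at the reactant end of the path and -0.07 e on N8 at the transition state. Three of the bonds whose computed order changes appear as N9-N8 with a bond order of 0.48, C4-N7 with a bond order of 1.20 and N2-N8 with a bond order of 2.06. N9-N8 has made 40% of its change in bond order. As to where the saddle point lies along the path, the blind forecast that the transition state would be central holds: this is a central transition state.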